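To make and break in `CCOC[C:6]#[CH:7].C[S:5][OH:9]>>CCOC[C:6](=[CH2:7])[S@@:5](C)=[O:9]`: C7-H9 and C6-S5 form, O9-H9 breaks. As drawn, from left to right, this step is a syn addition of a sulfenic acid to an alkyne over five centres, giving the vinyl sulfoxide. H9 passes from O9 to C7. On the left, `[CH:7]#[C:6]COCC` is a terminal alkyne: C7 carries one hydrogen, and C6 carries a methylene group tied to the ether oxygen, which bears an ethyl group. Its partner `C[S:5][OH:9]` is the sulfenic acid: S5 carries a methyl group and O9, and O9 carries H9. On the right, `[CH2:7]=[C:6](COCC)[S@@:5](C)=[O:9]` is the vinyl sulfoxide. C7 is a methylene end with two hydrogens. C6 carries S5 and the methylene group of the ether. C7-C6 is drawn triple in the alkyne and double in the product. S5 holds the methyl group, C6 and O9, with the sulfur-oxygen link drawn double, and S5 is drawn as a stereocentre of one fixed configuration. The comparison is of electronic energies in the gas phase; only the level of the energy changes: the geometries are those of B3LYP-D3(BJ)/def2-SVP; by reaction energy is meant the difference between the separate, relaxed molecules of the two sides. This step's reaction energy reads -29.7 kcal/mol at B3LYP-D3(BJ)/def2-SVP and -33.3 kcal/mol at ωB97M-V/def2-TZVP; that is a shift of -3.6 kcal/mol. Over 289 counted steps of this class, the median shift is -4.4 kcal/mol and eight of ten fall between -5.1 kcal/mol and -2.8 kcal/mol; this step, one of those counted, lies inside that span. For a further step of this class, take 4.4 kcal/mol off its reaction energy at B3LYP-D3(BJ)/def2-SVP to estimate the one at ωB97M-V/def2-TZVP, usually to within 1.6 kcal/mol, as far as that span reaches from the median; what the margin covers is the shift's spread among the counted steps, not the error of either level. Worked on this step, -29.7 kcal/mol less 4.4 kcal/mol makes -34.1 kcal/mol; the value computed at ωB97M-V/def2-TZVP is -33.3 kcal/mol; 0.8 kcal/mol apart, inside the margin.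

How often such an estimate holds was counted on some computed cases of the class; for further cases it may hold less often.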